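Start with the structures, and look at what sits on the atoms that react. Here is the reaction as drawn: `O=c1o[cH:3][cH:5][cH:1][c:6]1F.c1coc([C:9]#[CH:4])n1>>O=C1O[C@@H:3]2[CH:5]=[CH:1][C@@:6]1(F)[CH:4]=[C:9]2c1ncco1`. In the six-membered ring of the pyrone, C6 carries the fluorine and is bonded to the carbonyl carbon of the lactone. C3 is bonded to the ring oxygen and carries a hydrogen. Between C3 and C6 run C5 and C1, each with its hydrogen. What does the alkyne bring? You see C4, its terminal carbon with a hydrogen, and C9, which carries the oxazole ring through the ring carbon between oxygen and nitrogen.

As drawn, from left to right, this step is a Diels-Alder reaction of a 2-pyrone with an alkyne.

Now compare the two sides. Which bonds are new? C6-C4 and C3-C9 are the two that form, so the terminal carbon C4 ends up on the fluorine-bearing C6, and C9, with its oxazole ring, ends up on C3. On the product side C1-C5 is drawn as a double bond, and C4-C9 is drawn double where the alkyne has a triple bond. Two things stay open for you as we walk along the path: the place of the transition state, and the order in which the two new bonds change.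

For the energies, barriers are counted from the complex of the two partners; unless something else is named they are given in electronic energy, in the gas phase, at B3LYP-D3(BJ)/def2-SVP. For the bonds, the bond orders are of Wiberg's kind, in the IAO basis and the charges are IAO charges.

Now watch C6 with C4, and C3 with C9, on the climb: at 24% of the stretch of the path in which the bonds change the electronic energy at B3LYP-D3(BJ)/def2-SVP in the gas phase is 17.2 kcal/mol above the complex of the two partners, with C6-C4 at 2.38 Å (bond order 0.14), C3-C9 at 2.41 Å (0.14). Where does the transition state lie? The transition state comes at 41% of the stretch of the path in which the bonds change. How high does it stand? The saddle point carries a barrier of 20.2 kcal/mol in electronic energy above the complex of the two partners at B3LYP-D3(BJ)/def2-SVP in the gas phase; beside it stands a barrier of 22.8 kcal/mol in electronic energy above the complex of the two partners at ωB97M-V/def2-TZVP//B3LYP-D3(BJ)/def2-SVP in the gas phase. Is that point early or late by the measure of the bonds? Judged by how far the bond changes have come at the transition state, 32% on average (under 40% early, over 60% late), the transition state is early; the per cent of the stretch says where it lies on the way, which is another measure. And how do the two new bonds compare there? At the transition state, C3-C9 and C6-C4 are about equally far along.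

Do C6-C4 and C3-C9 change together or one after the other? Along the path C3-C9 and C6-C4 change together. Along the path the bonds change in one stage. Take each bond on its own: C6-C4 reaches half of its change at 54% of the stretch of the path in which the bonds change, and C3-C9 reaches half of its change at 52% of that stretch.

Now stay with C6-C4 and C3-C9 once more: at 96% of the stretch of the path in which the bonds change the electronic energy at B3LYP-D3(BJ)/def2-SVP in the gas phase is 20.4 kcal/mol below the complex of the two partners, with C6-C4 at 1.68 Å (bond order 0.89), C3-C9 at 1.61 Å (0.93). At 96% of that stretch the path is not yet at its end: the energy there lies 16.1 kcal/mol above the minimum at the product end of the path. The calculation gives a reaction energy in electronic energy between the minima at the two ends of the path at B3LYP-D3(BJ)/def2-SVP in the gas phase that comes to -36.5 kcal/mol.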